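Groups on the reacting atoms go down first, straight from the drawing: `CC(C)(C)[N+:4](=[CH2:1])[O-:8].CO[C:2]#[CH:3]>>CO[C:2]1=[CH:3][CH2:1][N:4](C(C)(C)C)[O:8]1`. On the left stands the nitrone `[CH2:1]=[N+:4]([O-:8])C(C)(C)C`. Its carbon, C1, carries two hydrogens and nothing else, a bare methylene end. Its nitrogen, N4, carries the tert-butyl group, bonded through that group's quaternary carbon, and a formal positive charge. Its oxygen, O8, carries a formal negative charge and no other substituent. Beside it stands the alkyne `[CH:3]#[C:2]OC`. C2 carries the methoxy group, bonded through the methoxy oxygen, and C3 carries one hydrogen, the terminal one. Summing up the substituents: the methoxy group sits on one alkyne carbon, the tert-butyl group sits on the nitrogen next to both C1 and O8, and C1, C3 and O8 hold no carbon substituent.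

As drawn, from left to right, this step is a 1,3-dipolar cycloaddition of a nitrone to an alkyne.

Now the bookkeeping, for my later self. Two bonds form. C1-C3 joins the methylene end of the nitrone to the hydrogen-bearing alkyne carbon, and O8-C2 joins the nitrone oxygen to the methoxy-bearing alkyne carbon. No bond breaks as drawn. C1-N4, a double bond in the nitrone, drops to a single bond. C3-C2, a triple bond in the alkyne, drops to a double bond. N4-O8 is drawn as a single bond on both sides. The formal charges on N4 and O8 are gone in the product `COC1=CCN(C(C)(C)C)O1`, which is neutral at every atom as drawn.

Tracing that product atom by atom: the ring runs C1, C3, C2, O8, N4 and back to C1. C2 holds the methoxy group, O8 and the double bond to C3, which puts two oxygens on one ring carbon. C3 keeps its hydrogen. C1 keeps its two hydrogens and stands between C3 and N4. N4 keeps the tert-butyl group and stands between C1 and O8.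

At the saddle point the reacting atoms form a ring of five atoms. How far have C1-C3 and O8-C2 come there, on the path followed down to both ends, and where does this step stand in its class?

At B3LYP-D3(BJ)/def2-SVP in the gas phase: electronic energies, counted from the complex of the two partners; a bond's progress is the share made of its change in Wiberg bond order between the path's two ends. 14.8 kcal/mol is the barrier, -48.6 kcal/mol the reaction energy. At the saddle point C1-C3 measures 2.17 Å (bond order 0.35) and O8-C2 measures 2.24 Å (bond order 0.25). 29%: so far, on the mean, the two forming bonds have come at the saddle point; over 223 steps of the class, computed alike, the median is 31%, and the middle eight tenths run from 28% to 33%: this step lies at the lower edge of that span, within a point of its end. Up to a reaction energy of -43.3 kcal/mol, their median, these steps make up the more downhill half, with saddle points at a median of 29%; the other half at 32%: in this class the bonds have come less far at the saddle points of the more downhill steps; this step is of the more downhill half. Three classes, computed alike and ordered by their median reaction energies, each with that median and, behind it, the median of how far the bonds have come at its saddle points: this step's own class, 223 steps: -43.3 kcal/mol, 31%; 142 steps of the kind a loss of carbon dioxide from a beta-lactone ([2+2] cycloreversion to an alkene): -14.7 kcal/mol, 59%; 284 steps of the kind a four-electron ring opening of a 1-azetine: -6.2 kcal/mol, 46%. In this step's class the bonds have come within 3 points of the class's median in eight of ten or more of the steps: so much to allow for on a next step of the class; less far the more downhill that next step is.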